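`C/[N:4]=[N+:1](/C)[O-:2].C[CH:6]=[CH2:7]`

Two new bonds have to be made, one from N4 and one from O2, and their other ends can only be C6 and C7, the doubly bonded carbons of `C[CH:6]=[CH2:7]`. N4 and O2 both sit in `C/[N:4]=[N+:1](/C)[O-:2]`, joined through N1. As drawn, N4-N1 drops to a single bond, C6-C7 drops to a single bond, and none of the bonds breaks. C6 carries the methyl group and C7 is the methylene end. Either N4-C6 and O2-C7 form, or N4-C7 and O2-C6 form, and in both cases a ring of five atoms closes.

One pairing puts the substituted carbon at nitrogen, the other puts it at oxygen. Each pairing goes by two names, exo and endo, and that gives four paths from the same two molecules. The exo substituted carbon at nitrogen path ends in `C[C@H]1CON(C)N1C`, the endo substituted carbon at nitrogen path in `C[C@@H]1CON(C)N1C`, and both paths with the substituted carbon at oxygen end in `C[C@@H]1CN(C)N(C)O1`. The products drawn for the nitrogen pairing are mirror images, but the hand shown is arbitrary, as each path gives both enantiomers.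

The bond orders are of Wiberg's kind, in the IAO basis, at B3LYP-D3(BJ)/def2-SVP. How far have the new bonds come at each transition state? Beginning with the nitrogen pairing, one optimised structure has lengths of 2.09 Å for N4-C6 and 1.97 Å for O2-C7 at the transition state of the exo substituted carbon at nitrogen path. N4-C6 has made 46% of its change in bond order, and O2-C7 has made 47% of its change in bond order. O2-C7 and N4-C6 are about equally far along at the transition state of the exo substituted carbon at nitrogen path.

Its endo counterpart shows lengths of 2.05 Å for N4-C6 and 1.99 Å for O2-C7 at the transition state of the endo substituted carbon at nitrogen path. N4-C6 has made 47% of its change in bond order, and O2-C7 has made 46% of its change in bond order.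

Turning to oxygen, one optimised structure has lengths of 2.06 Å for N4-C7 and 2.01 Å for O2-C6 at the transition state of the endo substituted carbon at oxygen path. N4-C7 has made 47% of its change in bond order, and O2-C6 has made 44% of its change in bond order. At the transition state of the endo substituted carbon at oxygen path, N4-C7 and O2-C6 are about equally far along.

The exo counterpart has lengths of 2.05 Å for N4-C7 and 2.01 Å for O2-C6 at the transition state of the exo substituted carbon at oxygen path. N4-C7 has made 47% of its change in bond order, and O2-C6 has made 43% of its change in bond order. At the transition state of the exo substituted carbon at oxygen path, N4-C7 and O2-C6 are about equally far along. Over the whole set, the transition state is central in all four paths.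

How high does each of these structures stand above the two starting molecules? Barriers are counted from the separated molecules; unless something else is named they are given in electronic energy, in the gas phase, at ωB97M-V/def2-TZVP//B3LYP-D3(BJ)/def2-SVP. The calculation gives a barrier of 30.6 kcal/mol in electronic energy above the separated molecules at ωB97M-V/def2-TZVP//B3LYP-D3(BJ)/def2-SVP in the gas phase on the exo substituted carbon at nitrogen path. Beside it stands a barrier of 29.9 kcal/mol in electronic energy above the separated molecules at ωB97M-V/def2-TZVP//B3LYP-D3(BJ)/def2-SVP in the gas phase on the endo substituted carbon at nitrogen path. For the oxygen pairing there is a barrier of 29.0 kcal/mol in electronic energy above the separated molecules at ωB97M-V/def2-TZVP//B3LYP-D3(BJ)/def2-SVP in the gas phase on the endo substituted carbon at oxygen path. The remaining path shows a barrier of 27.2 kcal/mol in electronic energy above the separated molecules at ωB97M-V/def2-TZVP//B3LYP-D3(BJ)/def2-SVP in the gas phase on the exo substituted carbon at oxygen path.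

What do exo and endo do where the substituted carbon goes to oxygen? From the endo substituted carbon at oxygen path to the exo substituted carbon at oxygen path the barrier in electronic energy above the separated molecules at ωB97M-V/def2-TZVP//B3LYP-D3(BJ)/def2-SVP in the gas phase goes down by 1.8 kcal/mol, from 29.0 kcal/mol to 27.2 kcal/mol, and the exo substituted carbon at oxygen path is favoured over the endo substituted carbon at oxygen path, of the paths computed.

What happens between the two pairings, with the name exo or endo held fixed? Among the exo paths, the barrier in electronic energy above the separated molecules at ωB97M-V/def2-TZVP//B3LYP-D3(BJ)/def2-SVP in the gas phase on the exo substituted carbon at nitrogen path, 30.6 kcal/mol, is higher than that on the exo substituted carbon at oxygen path, 27.2 kcal/mol. Among the endo paths, the barrier in electronic energy above the separated molecules at ωB97M-V/def2-TZVP//B3LYP-D3(BJ)/def2-SVP in the gas phase on the endo substituted carbon at nitrogen path, 29.9 kcal/mol, and that on the endo substituted carbon at oxygen path, 29.0 kcal/mol, are about the same.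

How wide is the spread over all four? The computed series has a range of 3.4 kcal/mol between the lowest and the highest value of the barrier in electronic energy above the separated molecules at ωB97M-V/def2-TZVP//B3LYP-D3(BJ)/def2-SVP in the gas phase in the series. Within it, the lowest barrier in electronic energy above the separated molecules at ωB97M-V/def2-TZVP//B3LYP-D3(BJ)/def2-SVP in the gas phase in the series is 27.2 kcal/mol, on the exo substituted carbon at oxygen path.

That leaves the products, each taken as a relaxed molecule. The four rings come out like this in the calculation: in rising order of the reaction energy in electronic energy between the separate, relaxed molecules of the two sides at ωB97M-V/def2-TZVP//B3LYP-D3(BJ)/def2-SVP in the gas phase: the exo substituted carbon at oxygen path, -17.7 kcal/mol, and the endo substituted carbon at oxygen path, -17.6 kcal/mol, about the same; the endo substituted carbon at nitrogen path, -15.8 kcal/mol, and the exo substituted carbon at nitrogen path, -15.8 kcal/mol, about the same.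

Does the reaction energy go along with the barrier here?

Among the four paths, in every pair that differs in both, the lower barrier in electronic energy above the separated molecules at ωB97M-V/def2-TZVP//B3LYP-D3(BJ)/def2-SVP in the gas phase goes with the lower reaction energy between the separate, relaxed molecules of the two sides; in one further pair the barrier differs though the reaction energy does not.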